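`C/[C:1](=[N:13]/[CH3:9])[CH2:10]C` is the starting structure of the first reaction, and `C/[C:4](=[C:8](\O)[C:12](=O)O)[NH2:3]` is the starting structure of the second reaction. The former is an imine. Its central carbon C1 carries a methyl group and an ethyl group, and a double bond joins C1 to the nitrogen N13. The ethyl group is attached through its methylene carbon C10, which carries a methyl group of its own. N13 bears a methyl group as well, with the carbon C9, and H9 is one of the hydrogens on C9. Every hydrogen of the imine sits on carbon, on each carbon apart from C1; N13 carries none, and the molecule holds no oxygen, with no formal charge anywhere in the drawing.

The starting structure of the second reaction has its double bond between two carbons, C4 and C8. C4 carries a methyl group and an amino group with the nitrogen N3. C8 carries a hydroxyl group and a carboxylic acid group with the carbon C12, and C12 bears a carbonyl oxygen and a hydroxyl oxygen. The hydrogens of this molecule sit on three kinds of atom: on carbon in the methyl group, on nitrogen in the amino group, and on oxygen in the two hydroxyl groups. C4, C8 and C12 themselves carry none.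

The first reaction ends in ethane, `C[CH3:10]`, beside `C[C-:1]=[N+:13]=[CH2:9]`. Ethane holds C10 with its methyl group, and the former H9 now sits on C10. The partner holds the remaining atoms of the imine: C1 with its methyl group, N13, and C9 with its remaining hydrogens. As drawn, double bonds link C1 to N13 and N13 to C9, C1 bears a formal negative charge and N13 a formal positive charge. Bond by bond, C10-H9 forms, C10-C1 breaks and C9-H9 breaks, and C9-N13 rises to a double bond. C10 exchanges its neighbour C1 for H9, and C9 gives up H9. The methyl group on C1 and the methyl group on C10 stay where they are. What stands at the end and was absent at the start is a chain of three atoms joined by two double bonds, with formal charges on two of them.

The second reaction ends in `C[C:4]#[C:8]O` beside `O=[C:12](O)[NH2:3]`. The alkyne keeps C4 with its methyl group and C8 with its hydroxyl group, and a triple bond joins the two carbons. The other product is carbamic acid: the carbon C12 keeps both of its oxygens and now carries the amino group of N3. Bond by bond, C12-N3 forms, C12-C8 breaks and C4-N3 breaks, and C8-C4 rises to a triple bond. C12 exchanges its neighbour C8 for N3, and C4 gives up N3. The methyl group on C4 and the hydroxyl group on C8 stay where they are, and formal charges appear on neither side of the drawing. In the calculation the reacting atoms of the second reaction form a ring of four atoms at the transition state.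

Side by side, the drawings share a plan. In each reaction two bonds break, one bond forms and one further bond gains order. Each reaction breaks a bond between two carbons, and each carries one atom from one carbon to another. The drawings part in much else: oxygen stands in the second reaction alone, formal charges stand in the products of the first reaction alone, and the bond that gains order joins carbon to nitrogen in the first reaction and carbon to carbon in the second. A hydrogen moves in one drawing and a nitrogen in the other, and one or more of the bonds that form or break in the first reaction end at a hydrogen atom, in the second reaction none does; both start from one molecule and end as more than one; the two are paired because their electronic barriers lie within 5.0 kcal/mol, their heavy atoms within three, they share no molecule and are not of one class.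

Each barrier is counted from the minimum at the reactant end of the path; all stand at ωB97M-V/def2-TZVP on geometries from B3LYP-D3(BJ)/def2-SVP in the gas phase. A frequency calculation at B3LYP-D3(BJ)/def2-SVP gives the zero-point and thermal terms; the temperature is 298.15 K. The barrier of the first reaction, kind by kind, in kcal/mol: 93.6 (electronic energy), 87.7 (with zero-point energy), 88.2 (enthalpy), 86.3 (free energy, harmonic, 1 atm), 86.8 (free energy, low modes after Grimme, 1 M). The barrier of the second reaction, kind by kind, in kcal/mol: 94.5 (electronic energy), 91.4 (with zero-point energy), 91.7 (enthalpy), 91.4 (free energy, harmonic, 1 atm), 91.4 (free energy, low modes after Grimme, 1 M). Moving the standard state from 1 atm to 1 M leaves both free-energy barriers as they are: in each reaction one species goes in and one saddle point comes out. The low modes' treatment after Grimme moves the first reaction's barrier by +0.5 and the second's by 0.0 kcal/mol in the last step, apart from the standard state.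

The two barriers, within 1.0 kcal/mol of each other in electronic energy, lie 4.6 kcal/mol apart in free energy (low modes after Grimme, 1 M), the second reaction's the higher. Step by step, the first reaction's barrier less the second's changes by -2.8 with zero-point energy, by +0.2 on the way to enthalpy, by -1.6 on the way to free energy and by +0.5 kcal/mol in the last step: together -3.7 kcal/mol, from -0.9 kcal/mol in electronic energy to -4.6 kcal/mol in free energy (low modes after Grimme, 1 M); a plus raises the first reaction's barrier against the second's. Of the four steps zero-point energy moves the gap most; that step leads in 81 of every 100 pairs of this kind (a hydrogen at the changing bonds in one reaction alone; both from one molecule to more than one) chosen as this one is, computed alike, in which one step leads at all. With zero-point energy the first reaction's barrier changes by -5.9 and the second reaction's by -3.1 kcal/mol: the lower step is the first reaction's. The bond C9-H9 sits in the methyl group on N13, at the end of the chain of atoms that runs from C10 through C1 and N13 to C9. As drawn, the first reaction starts with eleven bonds to hydrogen, the second with seven. The first reaction has eleven modes above 2,500 cm-1 in the reactant and ten at the saddle point; the second has seven and seven; in both the first count equals the number of bonds to hydrogen atoms; in the first reaction one bond to hydrogen breaks, C9-H9, and one such mode is missing at the saddle point; in the second reaction none breaks and none is missing. The first reaction's zero-point step has -4.4 from the modes above 2,500 cm-1 and -1.5 kcal/mol from all other modes together, the second's +0.9 and -4.0 kcal/mol: the part of the modes above 2,500 cm-1 is the lower in the first reaction. As in 82 of 100 pairs of this kind, the reaction with a hydrogen among the atoms whose bonds form or break has the lower zero-point step; this share is counted over all pairs of the kind, and asks only which zero-point step is the lower. In the first reaction one stretch of a bond to hydrogen, a mode above 2,500 cm-1, is there in the reactant and not at the saddle point: that of the bond that breaks; its zero-point energy comes off the barrier; of the gap of 5.3 kcal/mol that the modes above 2,500 cm-1 put between the two zero-point steps, all other modes together close 2.5 kcal/mol again.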